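`C[O:5][C:12](=O)[C@@H:8]1[C@@H:3]([OH:9])[C@H:10]([OH:2])[C@@H:6]([OH:1])[C@H:7]([n:11]2nncc2-c2ccc(S(N)(=O)=O)cc2)[O:4]1`

Begin with the ring C8-C3-C10-C6-C7-O4, closed by the bond from O4 back to C8, for this ring is the part that moves. Here is the whole molecule: `C[O:5][C:12](=O)[C@@H:8]1[C@@H:3]([OH:9])[C@H:10]([OH:2])[C@@H:6]([OH:1])[C@H:7]([n:11]2nncc2-c2ccc(S(N)(=O)=O)cc2)[O:4]1`. No bond forms or breaks: this is a tetrahydropyran ring moving out of its chair. Now walk around the ring and read what hangs on it. The neural network potential OrbMol v2 provided energies and structures. On C8 you find a methyl ester: C12 is double-bonded to an oxygen and single-bonded to O5, and O5 carries the methyl group. C3, C10 and C6 each hold a hydroxyl group, through O9, O2 and O1. C7 sits beside the ring oxygen O4 and bonds to N11 of a triazole ring, and the triazole carbon next to N11 carries a benzene ring with a sulfonamide group at its far end. The drawing gives you bonds and stereocentres, yet it leaves the shape open.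

How do these groups stand at the start? C12 on C8 is equatorial, O9 on C3 is equatorial, O2 on C10 is equatorial, O1 on C6 is equatorial and N11 on C7 is equatorial in the starting chair. Where does the ring go from there? The two minima are a chair and a boat-like form. How deep is the pucker along the way? The ring's puckering amplitude moves from 0.57 Å through 0.55 Å in the transition structure to 0.70 Å. And what does the ester on C8 do meanwhile? A turn about C12-C8 comes with the motion.

The potential was built to copy ωB97M-V with def2-TZVPD. Now you are ready for the energies. Gas-phase electronic energy is meant, measured from the starting form. From the chair the ring makes a climb of 6.9 kcal/mol to the saddle point. A single starting conformer stands behind the barrier. And how do the two ends compare? The end minus the start is -0.1 kcal/mol, too little to call one the lower. Where does this leave the ring? This is the first leg of a ring inversion; the way on to the other chair was not computed.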